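`Cl[C:3]1=[CH:4][CH:7]=[CH:9]C1.N#C[CH:8]=[CH2:5]`

Student: If I swap the chloro group on the diene for a cyano group, what happens to the barrier and to the transition state?

Tutor: Begin with the bonds. C3-C5 forms and C9-C8 forms, and these two new bonds join the five-membered ring diene to the alkene. Within the diene, C3-C4 drops to a single bond, C7-C9 drops to a single bond, and C4-C7 rises to a double bond. In the alkene, C5-C8 drops to a single bond. At the transition state the reacting atoms form a ring of six atoms, and both members take the endo shape.

Written out, the chloro member is `Cl[C:3]1=[CH:4][CH:7]=[CH:9]C1.N#C[CH:8]=[CH2:5]>>N#C[C@H:8]1[C@@H:9]2C[C@@:3](Cl)([CH:4]=[CH:7]2)[CH2:5]1` and the cyano member is `N#C[C:3]1=[CH:4][CH:7]=[CH:9]C1.N#C[CH:8]=[CH2:5]>>N#C[C@@:3]12C[C@@H:9]([CH:7]=[CH:4]1)[C@@H:8](C#N)[CH2:5]2`. The alkene `C=CC#N` is the partner in both. The diene is `Cl[C:3]1=[CH:4][CH:7]=[CH:9]C1` in one case and `N#C[C:3]1=[CH:4][CH:7]=[CH:9]C1` in the other. The one group that changes stands on C3, an atom that itself gains a bond. C9, the other end of the diene, carries only hydrogen in both members.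

That leaves several things open. How high is each barrier? How far has each new bond come at the saddle point? How evenly do the six bonds change? Where does each reaction end?

For the energies we need a convention: unless something else is named, an energy here is an electronic energy at ωB97M-V/def2-TZVP on geometries from B3LYP-D3(BJ)/def2-SVP in the gas phase, and a barrier is counted from the separated molecules. On the barrier, the calculation finds that from the chloro member to the cyano member the barrier in electronic energy above the separated molecules at ωB97M-V/def2-TZVP//B3LYP-D3(BJ)/def2-SVP in the gas phase goes up by 1.8 kcal/mol, from 14.4 kcal/mol to 16.2 kcal/mol.

Now the two transition states, and a word on the measure: bond orders are Wiberg bond orders in the IAO basis, at B3LYP-D3(BJ)/def2-SVP. The group stands on C3. The bond to ask about at once is C3-C5, and here the two members are about the same in the mean share of their change in bond order that the two forming bonds have made and the share of its change in bond order that C3-C5 has made, all at the transition state. The next bond to ask about is the one at the unsubstituted end. In the optimised structures, C9-C8 has covered 32% of the way to its product bond order at the transition state of the chloro member, while C9-C8 has covered 37% of the way to its product bond order at the transition state of the cyano member. How evenly do all the bonds change? As a single figure for that, the synchronicity at the transition state of the chloro member, 0.84, is smaller than that at the transition state of the cyano member, 0.91.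

Then the end of the step. Both products are bicyclic, with the varied group on the bridgehead C3, and the reaction energy in electronic energy between the separate, relaxed molecules of the two sides at ωB97M-V/def2-TZVP//B3LYP-D3(BJ)/def2-SVP in the gas phase for the cyano member, -28.2 kcal/mol, is higher than that for the chloro member, -32.7 kcal/mol.

One more check concerns the barriers taken directly from the method that supplied the geometries: the barrier in electronic energy above the separated molecules at B3LYP-D3(BJ)/def2-SVP in the gas phase for the chloro member, 9.3 kcal/mol, is lower than that for the cyano member, 12.2 kcal/mol.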